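`C[C@:6]1(c2ccc(C#N)cc2)[CH:3]=[CH:5][O:4]1`

Four bonds are at stake, O4-C6, O4-C5, C3-C6 and C5-C3, and I read them off the reaction as drawn: `C[C@:6]1(c2ccc(C#N)cc2)[CH:3]=[CH:5][O:4]1>>C/[C:6](c1ccc(C#N)cc1)=[CH:3]/[CH:5]=[O:4]`.

I start on the left. C6 carries a methyl group and a benzene ring with a cyano group para to C6. C6 is also bonded to O4 and to C3. C3 is double-bonded to C5. C5 is bonded to O4. That closes the loop. The ring in the reactant has four atoms.

The step drawn here, read from left to right, is a four-electron ring opening of a 2H-oxete.

Now the right side. C6 still carries the methyl group and the benzene ring, and it is double-bonded to C3. C3 is single-bonded to C5. C5 is double-bonded to O4, and O4 has no other partner. The chain is open.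

I write down the changes one by one. O4-C6 breaks. O4-C5 rises to a double bond. C3-C6 rises to a double bond. C5-C3 drops to a single bond. I count again: one bond breaks, none forms, and three bonds change their order. The cyano group and the methyl group stay off this list. C6 is a stereocentre on the left and a member of a double bond on the right.

So I know what has to change. I do not yet know how it goes. How high is the climb from the reactant end? Where on the path does the transition state lie? How many stages does the path have? What does O4-C6 look like on either side of the top? And how do the two ends of the path compare in energy?

I fix my terms now. Barriers are counted from the minimum at the reactant end of the path; unless something else is named they are given in electronic energy, in the gas phase, at B3LYP-D3(BJ)/def2-SVP. The bond orders are of Wiberg's kind, in the IAO basis.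

I walk the path from the reactant end. The bond I watch is O4-C6, the one bond on the list that breaks. I take a point on the climb and look at its length and bond order. 48% into the stretch of the path in which the bonds change, the electronic energy at B3LYP-D3(BJ)/def2-SVP in the gas phase stands at 19.6 kcal/mol above the minimum at the reactant end of the path; O4-C6 is 1.91 Å long (bond order 0.61).

Now I look for the top. Where is it? The transition state comes at 67% of the stretch of the path in which the bonds change, and judged by how far the bond changes have come, the transition state is central. How high is it? The calculation finds a barrier of 22.2 kcal/mol in electronic energy above the minimum at the reactant end of the path at B3LYP-D3(BJ)/def2-SVP in the gas phase. Beside it stands a barrier of 26.8 kcal/mol in electronic energy above the minimum at the reactant end of the path at ωB97M-V/def2-TZVP//B3LYP-D3(BJ)/def2-SVP in the gas phase.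

Now the stages. The path runs in one stage.

I cross the top and look at O4-C6 again. 73% into the stretch of the path in which the bonds change, the electronic energy at B3LYP-D3(BJ)/def2-SVP in the gas phase stands at 21.9 kcal/mol above the minimum at the reactant end of the path; O4-C6 is 2.11 Å long (bond order 0.34). The point at 73% of that stretch is not the path's end: its energy stands 47.7 kcal/mol above the minimum at the product end of the path. The calculation assigns the step a -25.8 kcal/mol reaction energy in electronic energy between the minima at the two ends of the path at B3LYP-D3(BJ)/def2-SVP in the gas phase.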